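What number is "the barrier" of the step `C[C:2](C)=[C:1]=O.C[C:6]#[C:7]c1ccoc1>>C[C:2]1(C)[C:1](=O)[C:6](C)=[C:7]1c1ccoc1`?

Two bonds form, C2-C7 and C1-C6, and none breaks as drawn. C2-C1 drops to a single bond and C6-C7 drops to a double bond. C2 carries two methyl groups, C6 one methyl group and C7 the furan ring, while C1 keeps its oxygen. The product has a four-membered ring. As drawn, from left to right, this step is a [2+2] cycloaddition of a ketene with an alkyne to a cyclobutenone.

How high does the saddle point stand above the starting molecules? What happens to that height from one kind of energy to the next? And where does the count begin, at the separated molecules or at the complex that they form?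

What follows is electronic energy at ωB97M-V/def2-TZVP on geometries from B3LYP-D3(BJ)/def2-SVP in the gas phase wherever nothing else is named, with each barrier counted from the separated molecules. The calculation gives the step a barrier of 21.1 kcal/mol in electronic energy above the separated molecules at ωB97M-V/def2-TZVP//B3LYP-D3(BJ)/def2-SVP in the gas phase.

Now the kinds of energy, one at a time. Zero-point energy is the first correction, and it brings a barrier of 21.7 kcal/mol in electronic energy with zero-point energy above the separated molecules at ωB97M-V/def2-TZVP//B3LYP-D3(BJ)/def2-SVP in the gas phase. Enthalpy is the next kind, with a barrier of 21.1 kcal/mol in enthalpy above the separated molecules at ωB97M-V/def2-TZVP//B3LYP-D3(BJ)/def2-SVP in the gas phase. Free energy comes next, and the step now has a barrier of 35.0 kcal/mol in free energy (harmonic, 1 atm) above the separated molecules at ωB97M-V/def2-TZVP//B3LYP-D3(BJ)/def2-SVP in the gas phase. Going from electronic energy to free energy (harmonic, 1 atm) at B3LYP-D3(BJ)/def2-SVP in the gas phase raises the barrier, counted from the separated molecules, by 13.9 kcal/mol.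

The treatment of the low modes is the next thing to vary. Handled after Grimme, they give a barrier of 35.2 kcal/mol in free energy (low modes after Grimme, 1 atm) above the separated molecules at ωB97M-V/def2-TZVP//B3LYP-D3(BJ)/def2-SVP in the gas phase.

The standard state of a free energy for dissolved molecules is a fixed reference concentration, in place of the fixed reference pressure of a gas. On that reference the harmonic treatment gives a barrier of 33.1 kcal/mol in free energy (harmonic, 1 M) above the separated molecules at ωB97M-V/def2-TZVP//B3LYP-D3(BJ)/def2-SVP in the gas phase. With the low modes after Grimme, the step has a barrier of 33.3 kcal/mol in free energy (low modes after Grimme, 1 M) above the separated molecules at ωB97M-V/def2-TZVP//B3LYP-D3(BJ)/def2-SVP in the gas phase.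

Every count so far began at the separated molecules. The two molecules also form a complex at the reactant end of the path, and that minimum is a starting point of its own. Counted from there, the same saddle point stands at a barrier of 26.3 kcal/mol in electronic energy above the complex of the two partners at ωB97M-V/def2-TZVP//B3LYP-D3(BJ)/def2-SVP in the gas phase. The free energy on this zero comes to a barrier of 27.7 kcal/mol in free energy (low modes after Grimme, 1 M) above the complex of the two partners at ωB97M-V/def2-TZVP//B3LYP-D3(BJ)/def2-SVP in the gas phase.

How far apart do the two zeros lie? Counted from the complex of the two partners the barrier in electronic energy at B3LYP-D3(BJ)/def2-SVP in the gas phase is 6.6 kcal/mol higher than counted from the separated molecules. One caution: in a basis of this size each partner borrows the other's basis functions once the two are close, which lowers the complex and the transition state by a few kcal/mol against the separated molecules (basis-set superposition).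

Where does the step lead? The step has a -41.4 kcal/mol reaction energy in electronic energy between the minima at the two ends of the path at ωB97M-V/def2-TZVP//B3LYP-D3(BJ)/def2-SVP in the gas phase. The path shows a -41.5 kcal/mol reaction energy in electronic energy between the minima at the two ends of the path at B3LYP-D3(BJ)/def2-SVP in the gas phase.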